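When `C[C:6]#[N+:1][N-:2]c1ccccc1` meets `CC(=O)O[CH:4]=[CH2:9]`, which alkene carbon ends up bonded to N2? The chain C6-N1-N2 carries a methyl group on C6 and a phenyl group on N2, and its two ends, C6 and N2, are the atoms that take up new bonds. The alkene has two carbons to offer them: C4, which bears the acetate group through oxygen, and C9, a methylene end. Two pairings are open, and each is a path of its own. One, named substituted carbon at carbon, is drawn as `C[C:6]#[N+:1][N-:2]c1ccccc1.CC(=O)O[CH:4]=[CH2:9]>>CC(=O)O[C@H:4]1[C:6](C)=[N:1][N:2](c2ccccc2)[CH2:9]1`: C6-C4 forms and N2-C9 forms, and the acetate-bearing carbon comes to stand next to C6 in `CC(=O)O[C@@H]1CN(c2ccccc2)N=C1C`. The other, named substituted carbon at nitrogen, is drawn as `C[C:6]#[N+:1][N-:2]c1ccccc1.CC(=O)O[CH:4]=[CH2:9]>>CC(=O)O[C@@H:4]1[N:2](c2ccccc2)[N:1]=[C:6](C)[CH2:9]1`: C6-C9 forms and N2-C4 forms, and the acetate-bearing carbon is joined directly to the phenyl-bearing nitrogen in `CC(=O)O[C@H:4]1[CH2:9][C:6](C)=[N:1][N:2]1c1ccccc1`. Both products are rings of five atoms, built from C6, N1, N2, C4 and C9, and both have C6 joined to N1 by a double bond and C4 to C9 by a single bond. Read around the ring from C4, the atoms run C6, N1, N2, C9 on the one path and N2, N1, C6, C9 on the other.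

Three questions stand open. How far have the new bonds come at each transition state? How high is each barrier from the shared starting point? And what sets the two transition states apart?

Bond orders are Wiberg bond orders in the IAO basis, at B3LYP-D3(BJ)/def2-SVP. Start with the pairing of C6 and C4. C6-C4 stands at 28% of its change in bond order at the transition state of the substituted carbon at carbon path, and N2-C9 stands at 23% of its change in bond order. The two forming bonds have made 26% of their change in bond order on average. Now the pairing of C6 and C9. C6-C9 stands at 25% of its change in bond order at the transition state of the substituted carbon at nitrogen path, and N2-C4 stands at 16% of its change in bond order. The two forming bonds have made 21% of their change in bond order on average.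

Now the energies. Unless something else is named, an energy here is an electronic energy at ωB97M-V/def2-TZVP on geometries from B3LYP-D3(BJ)/def2-SVP in the gas phase and a barrier is counted from the separated molecules. Both paths start from the same two molecules, and their barriers can stand side by side. Going from the substituted carbon at carbon path to the substituted carbon at nitrogen path lowers the barrier in electronic energy above the separated molecules at ωB97M-V/def2-TZVP//B3LYP-D3(BJ)/def2-SVP in the gas phase by 1.3 kcal/mol, from 5.4 kcal/mol to 4.1 kcal/mol. The substituted carbon at nitrogen path is favoured over the substituted carbon at carbon path, of the paths computed.

How do the two ring products stand relative to the starting molecules? The reaction energy in electronic energy between the separate, relaxed molecules of the two sides at ωB97M-V/def2-TZVP//B3LYP-D3(BJ)/def2-SVP in the gas phase on the substituted carbon at nitrogen path, -73.9 kcal/mol, is lower than that on the substituted carbon at carbon path, -68.2 kcal/mol.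

What sets the two transition states apart? Position along the path is one question: the transition state is early in both paths. The extent of bond making is the next: the mean share of their change in bond order that the two forming bonds have made at the transition state of the substituted carbon at carbon path, 26%, and that at the transition state of the substituted carbon at nitrogen path, 21%, are about the same. How evenly the two new bonds have come is a further question, and the synchronicity at the transition state of the substituted carbon at carbon path, 0.92, is larger than that at the transition state of the substituted carbon at nitrogen path, 0.76. The same two transition states can also be read at the level used for their geometries, where the barrier in electronic energy above the separated molecules at B3LYP-D3(BJ)/def2-SVP in the gas phase on the substituted carbon at nitrogen path, -0.6 kcal/mol, is lower than that on the substituted carbon at carbon path, 1.7 kcal/mol.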